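For the step `N[O:6][C@@H:8](N)[CH2:5][OH:1]>>N[O:6][CH2:5][C@@H:8](N)[OH:1]`, how far apart do the barriers from two kinds of calculation on one set of geometries lie, does this step go with its class, and what allowance does a next step of the class need? Two carbon-oxygen bonds form and two carbon-oxygen bonds break: this step and the other members of its class, steps that start from one molecule, taken from two public data sets and computed anew, share this pattern of bonds. Membership goes by the changing bonds and by which of them share an atom, not by what else the molecule bears; the largest member has 9 non-hydrogen atoms. The reactant `N[O:6][C@@H:8](N)[CH2:5][OH:1]` is an open-chain molecule with no formal charge. C8 carries an amino group, one hydrogen and O6. O6 is bonded in turn to the nitrogen of a second amino group, and this unit is an aminooxy group. C5 stands next to C8 and carries two hydrogens and O1. O1 is the oxygen of a hydroxyl group. Each reacting carbon holds one oxygen in the reactant, and the two oxygens stand on neighbouring carbons. In the step C8-O6 and C5-O1 break, and C8-O1 and C5-O6 form. At the saddle point the reacting atoms C8, O1, C5 and O6 form a ring of four atoms. The product `N[O:6][CH2:5][C@@H:8](N)[OH:1]` is an isomer of the reactant, new by its bonds C8-O1 and C5-O6: C8 now bears the hydroxyl group beside its amino group and hydrogen, and C5 bears the aminooxy group beside its two hydrogens. On geometries from B3LYP-D3(BJ)/def2-SVP throughout: electronic energies in the gas phase, with barriers from the minimum at the reactant end of the path. At B3LYP-D3(BJ)/def2-SVP this step's barrier is 71.7 kcal/mol, at ωB97M-V/def2-TZVP 75.9 kcal/mol: a move by +4.2 kcal/mol. Among the 127 steps of its class computed alike the median move is +3.4 kcal/mol; between +0.9 kcal/mol and +5.3 kcal/mol lie eight of ten: this step lies inside that span. For a next step computed alike expect the barrier at ωB97M-V/def2-TZVP within 2.5 kcal/mol of its barrier at B3LYP-D3(BJ)/def2-SVP plus the class's median: in the class itself that held for eight of ten or more of the steps. If nothing is added, this step's barrier at B3LYP-D3(BJ)/def2-SVP is 4.2 kcal/mol off the one at ωB97M-V/def2-TZVP; the sum with the median, 75.1 kcal/mol, is 0.8 kcal/mol off, within the allowance. This step is itself among the 127 steps counted.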